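In `CC(=O)N(C)[C:7]1=[CH:3][CH2:9][C:2](=O)[O:1][CH2:5]1>>CC(=O)N(C)[C:7]([CH:3]=[CH2:9])=[CH2:5].O=[C:2]=[O:1]`, the bonds that have to be broken are C9-C2 and C5-O1, both of them ring bonds of the reactant. The step drawn here, read from left to right, is a retro-hetero-Diels-Alder loss of carbon dioxide from a 3,6-dihydro-2-pyranone to a diene. The reactant `CC(=O)N(C)[C:7]1=[CH:3][CH2:9][C:2](=O)[O:1][CH2:5]1` contains a six-membered ring of five carbon atoms and one oxygen atom, which runs O1, C2, C9, C3, C7, C5 and back to O1. C2 is the carbonyl carbon of a cyclic ester: it bears an exocyclic carbonyl oxygen and is bonded to the ring oxygen O1 and to the methylene carbon C9. O1 links C2 to another methylene carbon, C5, which is attached to C7. C3 carries one hydrogen and stands between C9 and C7, and C3-C7 is the carbon-carbon double bond of the ring. C7 bears the one substituent on the ring, an amide nitrogen that also carries a methyl group and an acetyl group. Breaking C9-C2 detaches the carbonyl carbon from C9, and breaking C5-O1 detaches the ring oxygen from C5. C2, O1 and the carbonyl oxygen then make up the separate molecule `O=[C:2]=[O:1]`, in which O1-C2 rises to a double bond and C2 bears two doubly bonded oxygen atoms. C5, C7, C3 and C9 make up the carbon chain of the open-chain diene `[CH2:9]=[CH:3][C:7](=[CH2:5])N(C)C(C)=O`, in which C9-C3 rises to a double bond, C7-C5 rises to a double bond and C3-C7 drops to a single bond. Every hydrogen atom stays on the carbon that bore it in the reactant: C9 and C5 are terminal methylene carbons of the diene, C3 bears one hydrogen, and C7 bears the amide nitrogen with its methyl and acetyl groups. Both barriers count from the reactant at its lowest located minimum, at B3LYP-D3(BJ)/def2-SVP, with geometries and harmonic frequencies of that level, as an ideal gas at 298.15 K and 1 atm; in this class one molecule passes through the saddle point. The Gibbs free energy of activation is the electronic barrier plus the changes in zero-point energy and thermal enthalpy, plus the entropy term, which is minus the temperature times the change in entropy. 42.2 kcal/mol in electronic energy, 37.8 kcal/mol in free energy: a correction of -4.4 kcal/mol. One molecule keeps its translation and nearly all its rotation: the entropy term alone comes to -1.6 kcal/mol. 491 reactions of the class are counted: their median correction is -2.2 kcal/mol, and four of five run from -2.9 kcal/mol to -1.4 kcal/mol; here it lies under that range. For a further reaction of the class: its electronic barrier less 2.2 kcal/mol, margin 0.8 kcal/mol: enough in at least four of five counted reactions. 42.2 kcal/mol less 2.2 kcal/mol leaves 40.0 kcal/mol; computed: 37.8 kcal/mol; the gap, 2.2 kcal/mol, lies outside the margin.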